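The question is how high the barrier of this step stands, and how far that number differs from level to level.

In `C=[CH:3][CH:2](C)[OH:1]`, C2 carries a methyl group, a hydrogen, the hydroxyl oxygen O1 with its hydrogen H1, and the vinyl group, attached through C3. In `[NH2:8][CH:10]=[O:6]`, C10 carries a hydrogen, the doubly bonded oxygen O6 and the amino nitrogen N8. The drawn products are `C[CH:2]=[O:1]` and `C=[CH:3][CH:10]([NH2:8])[OH:6]`. Reading across the arrow, two bonds form, C10-C3 and O6-H1, and two break, C3-C2 and H1-O1. The C2-O1 bond rises to a double bond, and C10-O6 drops to a single bond. The vinyl group thus passes from C2 to C10, and H1 passes from O1 to O6, in the same step.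

The saddle point and the minima on both sides were optimised at B3LYP-D3(BJ)/def2-SVP, and every other level here is a single point on those geometries. At the saddle point, six of the seven named atoms form a ring of C10, C3, C2, O1, H1 and O6; N8 stands outside it, and so does a bond that changes. How high is the barrier at the geometry's own level, what do the other levels give for these structures, and how large is each shift?

The level is B3LYP-D3(BJ)/def2-SVP in the gas phase and the energies are given in electronic energy, unless something else is named; a barrier is counted from the separated molecules. The geometry's own level yields a barrier in electronic energy above the separated molecules at B3LYP-D3(BJ)/def2-SVP in the gas phase that comes to 55.0 kcal/mol. The next single point brings a barrier in electronic energy above the separated molecules at B3LYP/def2-SVP//B3LYP-D3(BJ)/def2-SVP in the gas phase that comes to 60.5 kcal/mol. With a new functional and a new basis set, the calculation arrives at a barrier in electronic energy above the separated molecules at M06-2X/def2-TZVP//B3LYP-D3(BJ)/def2-SVP in the gas phase that comes to 61.3 kcal/mol. The remaining level yields a barrier in electronic energy above the separated molecules at ωB97M-V/def2-TZVP//B3LYP-D3(BJ)/def2-SVP in the gas phase that comes to 63.3 kcal/mol.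

Now the two sides of the arrow, the reactant pair and the product pair. Between them the geometry's own level places a reaction energy in electronic energy between the separate, relaxed molecules of the two sides at B3LYP-D3(BJ)/def2-SVP in the gas phase that comes to 15.7 kcal/mol. The next single point brings a reaction energy in electronic energy between the separate, relaxed molecules of the two sides at B3LYP/def2-SVP//B3LYP-D3(BJ)/def2-SVP in the gas phase that comes to 15.6 kcal/mol. Then comes a reaction energy in electronic energy between the separate, relaxed molecules of the two sides at M06-2X/def2-TZVP//B3LYP-D3(BJ)/def2-SVP in the gas phase that comes to 14.7 kcal/mol. The remaining level yields a reaction energy in electronic energy between the separate, relaxed molecules of the two sides at ωB97M-V/def2-TZVP//B3LYP-D3(BJ)/def2-SVP in the gas phase that comes to 14.8 kcal/mol.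

What remains is the size of each shift in the barrier, level by level in the same order. At B3LYP-D3(BJ)/def2-SVP, in electronic energy, the D3(BJ) dispersion term lowers the barrier, counted from the separated molecules, by 5.5 kcal/mol. Next, going from B3LYP-D3(BJ)/def2-SVP to M06-2X/def2-TZVP//B3LYP-D3(BJ)/def2-SVP, in electronic energy in the gas phase, raises the barrier, counted from the separated molecules, by 6.3 kcal/mol. Finally, going from B3LYP-D3(BJ)/def2-SVP to ωB97M-V/def2-TZVP//B3LYP-D3(BJ)/def2-SVP, in electronic energy in the gas phase, raises the barrier, counted from the separated molecules, by 8.3 kcal/mol.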